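When this ring closure is computed at two levels of theory, how far apart do its barriers lie, and what should I allow for on a next step of its kind?

The bonds that change in `C[C:6]([C:4](O)=[O:3])=[C:8](O)O>>C[C:6]1=[C:4](O)[O:3][C:8]1(O)O` are C8-O3, C8-C6, C4-C6 and C4-O3. The class of this step gathers steps that start from one molecule, drawn from a public data set and recomputed alike, in each of which, as here, a carbon-oxygen bond forms, a carbon-carbon single bond becomes a double bond, a carbon-carbon double bond becomes a single bond and a carbon-oxygen double bond becomes a single bond. Membership goes by the changing bonds and by which of them share an atom, not by what else the molecule bears; the largest member has 9 non-hydrogen atoms.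

Start with the reactant as drawn. Its central carbon, C6, carries a methyl group and stands between two other carbons. C6 is joined by a double bond to C8, which bears two hydroxyl groups, and by a single bond to C4, the carbon of a carboxylic acid group. C4 holds a hydroxyl group and a double bond to the carbonyl oxygen O3. C8-O3 forms, the one bond made in this step. C8-C6 drops to a single bond, C4-O3 drops to a single bond, and C4-C6 rises to a double bond. What is new in the product is a four-membered ring made of three carbons and one oxygen. C8 now bears O3 beside its two hydroxyl groups, and C4 now bears O3 by a single bond and C6 by a double bond.

The geometries come from B3LYP-D3(BJ)/def2-SVP; the barriers, electronic energies in the gas phase, count from the minimum at the reactant end of the path. The barrier of this step: 54.5 kcal/mol at M06-2X/def2-TZVP; 52.3 kcal/mol at ωB97M-V/def2-TZVP; the move, -2.2 kcal/mol. The class's own record, 123 steps computed alike: a median move of -2.5 kcal/mol, eight of ten from -3.0 kcal/mol to -2.0 kcal/mol: this step lies inside that span. Take the barrier at M06-2X/def2-TZVP of a next step computed alike and add the median of its class; the barrier at ωB97M-V/def2-TZVP should lie within 0.5 kcal/mol of that: it held in eight of ten or more of these steps. Left as it stands, this step's 54.5 kcal/mol at M06-2X/def2-TZVP lies 2.2 kcal/mol from its barrier at ωB97M-V/def2-TZVP; the sum with the median, 52.0 kcal/mol, is 0.3 kcal/mol off, within the allowance. This step is one of the 123 steps counted.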